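In the step `O=C(Nc1ccnc(Cl)n1)N1CC[C:5](=[O:4])[C@H]2CCCC[C@H]21.[IrH+:3]1<-2<-3<-4<-5(<-[c]6(C)[c-]2(C)[c]3(C)[c]5(C)[c]64C)<-[NH:6](C)CC[O:7]1>>O=C(Nc1ccnc(Cl)n1)N1CC[C@@H:5]([OH:4])[C@H]2CCCC[C@H]21.[Ir+:3]<-1<-2<-3<-45(<-[c]6([c]4(C)[c-]1(C)[c]3(C)[c]62C)C)[O:7]CC[N:6]5C`, as the drawing has it, C5-H3 and O4-H6 form, and Ir3-H3 and N6-H6 break. OrbMol v2 (a neural network potential) supplied the coordinates and energies. The ketone carbon C5 sits in a six-membered ring fused to a cyclohexane ring, and the nitrogen of that ring carries a urea ending in a chloropyrimidine. What happens here is the reduction of a carbonyl group by an iridium hydride and the amine bound beside it. In the starting complex Ir3 holds pentamethylcyclopentadienyl and an amino alkoxide. Ir3 also carries H3, while N6 bears a methyl group and H6, and an ethylene chain ties N6 to O7. The whole is neutral, as the charges drawn on the metal and on its ring cancel. The two drawn molecules lie together as a single complex at the start and at the end.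

The forecaster saw the structures, the type of step, the method and a remark on the start, but no number. The forecaster took the iridium centre to be electron rich, with the methyl-bearing ring and the anionic alkoxide O7 both pushing density onto the metal and making H3 strongly hydridic. The forecaster judged N6-H6 a modest acid held near the carbonyl oxygen O4, and from this it reasoned towards a concerted, outer-sphere, six-membered passage with H3 moving to C5 first and H6 following late. The saddle point was therefore pictured as mainly hydride transfer, with the proton still largely on nitrogen. The barrier was thought to suffer from the hindered ketone carbon beside the ring junction, from the methyl on N6 and the crowded ring of methyls, and from a hydrogen bond between the urea hydrogen and O7 or the ligand, partly lost on the way to the saddle. Against this, the forecaster weighed the very reactive hydride and a charge separation kept modest by the proton transfer. The forecaster judged a strongly downhill step unlikely with a coordinatively unsaturated amido alkoxide on the product side, and it reasoned against a very early saddle. On these grounds the forecaster settled on a C5-H3 distance still well stretched and an Ir3-H3 distance lengthened only moderately.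

OrbMol v2 approximates ωB97M-V/def2-TZVPD; a small network taught at that level on similar steps corrected its electronic energies. Zero-point energy is left out of the electronic energies, and a hydrogen moves in this step. Values are gas-phase electronic energy, counted from the first minimum. The calculated path crosses a saddle point 17.4 kcal/mol above the start. The barrier counts from one conformer and arrangement of the partners, and a lower one may exist. For the barrier the guess stood at 11.0 kcal/mol, 6.4 kcal/mol too low. End minus start is 0.6 kcal/mol, too little to call one the lower.

The hydride still bridges metal and carbon at the saddle point, nearer to carbon, while the proton is on the move. Ir3-H3 moves from 1.60 Å in the reactant form to 1.92 Å at the saddle point. On Ir3-H3 in the transition structure the forecaster gave 1.75 Å, which is 0.17 Å too short. C5-H3 moves from 1.21 Å at the saddle to 1.10 Å in the product form. The guess of 1.62 Å for C5-H3 in the transition state came out 0.41 Å too long. N6-H6 is 1.02 Å in the reactant form and 1.15 Å in the transition state. No length is given for O4-H6 in the transition structure, where the method is less certain. In the product form O4-H6 comes to 0.98 Å. At the saddle point O4-C5 reads 1.33 Å; it is 1.21 Å in the reactant form and 1.42 Å in the product form. Ir3-N6 comes to 2.10 Å at the saddle, against 2.17 Å in the reactant form and 1.96 Å in the product form. At the saddle point Ir3-O7 stands at 2.01 Å; it is 2.05 Å in the reactant form and 1.96 Å in the product form. The angle Ir3-H3-C5 is 150° in the transition state, and the angle N6-H6-O4 is 168° at the transition state.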